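On seeing `CO/[CH:2]=[CH:6]/[CH:7]=[O:3].CN(C)[CH:9]=[CH2:8]>>CO[C@H:2]1[CH:6]=[CH:7][O:3][C@@H:9](N(C)C)[CH2:8]1` the forecaster thought first of the dimethylamino group on C9 and reasoned that it would push electron density onto the terminal carbon C8. The step drawn here, read from left to right, is a hetero-Diels-Alder reaction of a heterodiene with an alkene. Partner A is `CO/[CH:2]=[CH:6]/[CH:7]=[O:3]`, which bears C2, O3, C6 and C7, and partner B is `[CH2:8]=[CH:9]N(C)C`, which bears C8 and C9. The product carries a six-membered ring, with the methoxy group on C2 and the dimethylamino group on C9. Two bonds form, C2-C8 and O3-C9. C6-C7 rises to a double bond. C2-C6 drops to a single bond, C7-O3 drops to a single bond, and C8-C9 drops to a single bond.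

Which of the two new bonds should come first? The forecaster reasoned that C8 would be strongly nucleophilic and that C2 would be the electrophilic site of the conjugated system. It expected C2-C8 to be well along at the transition state. The forecaster pictured C9 as an iminium-like carbon once it had given up density to C8. It expected O3-C9 to close only after that charge had shifted, and that bond should still be long at the transition state.

How high should the barrier be, and where should the saddle point lie? The forecaster argued that partner B would be a very strong donor and partner A a reasonably good acceptor. It reasoned that the gap between the frontier orbitals should therefore be small. It expected that gap to keep the barrier down, with the methoxy group on C2 raising it somewhat. The forecaster concluded that the transition state should lie early, with one bond well formed and the other barely begun.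

How long are the two new bonds in the optimised structures? The carbon-carbon pair comes out as a C2-C8 distance of 1.54 Å at the product end of the path and a C2-C8 distance of 1.86 Å at the transition state. The forecast of 2.05 Å for C2-C8 proved 0.19 Å too long. The pair at the oxygen comes out as an O3-C9 distance of 1.47 Å at the product end of the path and an O3-C9 distance of 2.57 Å at the transition state. The forecast of 2.65 Å for O3-C9 proved 0.08 Å too long, which counts as a hit.

By bond order is meant the Wiberg bond order in the IAO basis, at B3LYP-D3(BJ)/def2-SVP. With that measure, how far have the new bonds come? The saddle point has C2-C8 with a bond order of 0.60 at the transition state and O3-C9 with a bond order of 0.10. C2-C8 stands at 61% of its change in bond order, and O3-C9 stands at 12% of its change in bond order. On average the two forming bonds stand at 36% of their change in bond order. Within partner A the saddle point has C6-C7 with a bond order of 1.41, C2-C6 with a bond order of 1.22 and C7-O3 with a bond order of 1.52. Within partner B it has C8-C9 with a bond order of 1.29. The two new bonds come to a synchronicity of 0.33 at the transition state. The path runs in one stage, and along the path C2-C8 changes before O3-C9. The blind forecast that the transition state would be early holds: the saddle point is early.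

What do the frontier orbitals look like? Partner B brings the HOMO of partner B at -5.3 eV at B3LYP-D3(BJ)/def2-SVP and the LUMO of partner B at 1.1 eV at B3LYP-D3(BJ)/def2-SVP. Partner A brings the HOMO of partner A at -6.7 eV at B3LYP-D3(BJ)/def2-SVP and the LUMO of partner A at -1.4 eV at B3LYP-D3(BJ)/def2-SVP. The gap from the HOMO of partner A to the LUMO of partner B at B3LYP-D3(BJ)/def2-SVP, 7.8 eV, is larger than the gap from the HOMO of partner B to the LUMO of partner A at B3LYP-D3(BJ)/def2-SVP, 3.9 eV.

Now the energies. Here the level is M06-2X/def2-TZVP//B3LYP-D3(BJ)/def2-SVP in the gas phase, energies are told in electronic energy and a barrier is measured from the complex of the two partners, save where something else is named. What does reaching the saddle point cost each partner? The electronic distortion energy of partner B at B3LYP-D3(BJ)/def2-SVP in the gas phase, 12.6 kcal/mol, is smaller than that of partner A, 23.0 kcal/mol. Against these costs stands an electronic interaction energy of -24.0 kcal/mol between the two distorted partners at the transition state at B3LYP-D3(BJ)/def2-SVP in the gas phase. Between the two ends of the path the calculation has a -16.9 kcal/mol reaction energy between the minima at the two ends of the path, in electronic energy at M06-2X/def2-TZVP//B3LYP-D3(BJ)/def2-SVP in the gas phase.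

How high is the barrier itself? One set of structures, the saddle point and the minima on both sides as optimised at B3LYP-D3(BJ)/def2-SVP, gives a barrier in electronic energy above the complex of the two partners in the gas phase of 18.8 kcal/mol at B3LYP-D3(BJ)/def2-SVP, 19.0 kcal/mol at M06-2X/6-31G(d), 20.9 kcal/mol at ωB97M-V/def2-TZVP, 21.2 kcal/mol at ωB97X-D/def2-TZVP and 20.0 kcal/mol at M06-2X/def2-TZVP. The blind forecast of 13.0 kcal/mol for the barrier in electronic energy above the complex of the two partners at M06-2X/def2-TZVP//B3LYP-D3(BJ)/def2-SVP in the gas phase proved 7.0 kcal/mol too low.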